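I start at the reactant end of the path, with both molecules intact. The reaction as drawn is `Fc1c(F)c(F)c(C[C:3]#[CH:4])c(F)c1F.C[B:9](Cl)[Cl:1]>>C[B:9](Cl)/[C:3](Cc1c(F)c(F)c(F)c(F)c1F)=[CH:4]\[Cl:1]`. I take the two sides apart.

On the left stands the alkyne `[CH:4]#[C:3]Cc1c(F)c(F)c(F)c(F)c1F`. Its ring carries five fluorines and one methylene group. That methylene group is joined to C3. C3 is triple-bonded to C4, and C4 is the terminal carbon with its hydrogen. Beside it stands `C[B:9](Cl)[Cl:1]`. Its boron, B9, carries a methyl group and two chlorines. One of those chlorines is Cl1. The methyl group and the other chlorine stay on B9.

On the right stands `C[B:9](Cl)/[C:3](=[CH:4]\[Cl:1])Cc1c(F)c(F)c(F)c(F)c1F`. There B9 is bonded to C3 and Cl1 to C4. C4 keeps its hydrogen. C3 keeps the methylene group. Now I read off the bonds. C3-B9 is a new bond. C4-Cl1 is a new bond. B9-Cl1 is lost. C3-C4 is triple on the left and double on the right. I commit to that reading.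

As drawn, from left to right, this step is a haloboration of an alkyne, boron and the halogen adding to one side over four centres.

That settles the structures. Now the path, and for that I fix my terms. The level is B3LYP-D3(BJ)/def2-SVP in the gas phase, the energies are given in electronic energy and a barrier is counted from the complex of the two partners, unless something else is named. Bond orders are Wiberg bond orders in the IAO basis.

The atoms to watch are C3 and B9, then C4 and Cl1. The point at 26% of the stretch of the path in which the bonds change has an electronic energy at B3LYP-D3(BJ)/def2-SVP in the gas phase of 20.0 kcal/mol above the complex of the two partners, with 1.95 Å for C3-B9 (bond order 0.38), 2.61 Å for C4-Cl1 (0.05), 1.87 Å for B9-Cl1 (0.92).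

Where does the transition state lie? The transition state comes at 39% of the stretch of the path in which the bonds change. How high is it? In the calculation the climb comes to a 22.7 kcal/mol barrier in electronic energy above the complex of the two partners at B3LYP-D3(BJ)/def2-SVP in the gas phase. Beside it stands a 24.4 kcal/mol barrier in electronic energy above the complex of the two partners at ωB97M-V/def2-TZVP//B3LYP-D3(BJ)/def2-SVP in the gas phase.

Which of the two new bonds has come further at that point? At the transition state, C4-Cl1 is less advanced than C3-B9. And the bond that is lost, how does it stand against C3-B9 there? At the transition state, B9-Cl1 is less advanced than C3-B9. How far have the three bonds come at that point? The three forming and breaking bonds have made 41% of their change in bond order at the transition state, on average: by that measure (under 40% early, over 60% late) it is central; where it lies on the way, in per cent of the stretch, is another measure.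

Do the bonds change together or one after the other? Along the path C3-B9 changes before C4-Cl1. And what of the two bonds at Cl1? Along the path C4-Cl1 and B9-Cl1 change together.

I turn to Cl1 and its bonds to B9 and C4. The point at 75% of the stretch of the path in which the bonds change has an electronic energy at B3LYP-D3(BJ)/def2-SVP in the gas phase of 4.9 kcal/mol above the complex of the two partners, with 1.57 Å for C3-B9 (bond order 0.91), 1.86 Å for C4-Cl1 (0.92), 2.32 Å for B9-Cl1 (0.32). The point at 75% of that stretch is not the path's end: its energy stands 14.7 kcal/mol above the minimum at the product end of the path. The calculation gives a reaction energy that comes to -9.8 kcal/mol in electronic energy between the minima at the two ends of the path at B3LYP-D3(BJ)/def2-SVP in the gas phase.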